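Look at the two molecules as drawn, and start with what sits on the reacting atoms. In `C=[C:9]=[O:6]`, C9 carries a methylene group and has a double bond to O6. In `C[C:4](F)=[C:7]=O`, C4 carries a methyl group and a fluorine and has a double bond to C7, and C7 holds the oxygen of its carbonyl group. Now turn to the product, `C=[C:9]1[O:6][C:7](=O)[C@@:4]1(C)F`. What has changed? C4-C9 forms and C7-O6 forms. C4-C7 drops to a single bond, and C9-O6 drops to a single bond. You can count a ring of four atoms in the product, with the methylene group outside it on C9, the carbonyl oxygen on C7, and the methyl group and the fluorine on C4.

As drawn, from left to right, this step is a [2+2] cycloaddition of two ketenes to a 4-alkylidene beta-lactone (the diketene type).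

The saddle point and the minima on both sides were optimised at B3LYP-D3(BJ)/def2-SVP in gas phase. Every other level here is a single point on those geometries. What do you want to ask of them? How far does the barrier differ from level to level, and how high is it at each one? Before any number, one convention: unless something else is named, an energy here is an electronic energy at B3LYP-D3(BJ)/def2-SVP in the gas phase, and a barrier is counted from the separated molecules.

Take the shifts now. Which way does the barrier go at the second level? Going from B3LYP-D3(BJ)/def2-SVP to PBE0-D3(BJ)/def2-TZVP//B3LYP-D3(BJ)/def2-SVP, in electronic energy in the gas phase, moves the barrier, counted from the separated molecules, by 0.6 kcal/mol, which counts as about the same. And at the third? Going from B3LYP-D3(BJ)/def2-SVP to ωB97M-V/def2-TZVP//B3LYP-D3(BJ)/def2-SVP, in electronic energy in the gas phase, raises the barrier, counted from the separated molecules, by 2.3 kcal/mol.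

What are the barriers themselves? In the calculation, the barrier in electronic energy above the separated molecules in the gas phase, always with the saddle point and the minima on both sides as optimised at B3LYP-D3(BJ)/def2-SVP, comes to 13.1 kcal/mol at B3LYP-D3(BJ)/def2-SVP, 12.4 kcal/mol at PBE0-D3(BJ)/def2-TZVP and 15.4 kcal/mol at ωB97M-V/def2-TZVP.

Now for the other end of the step, the product set against the two starting molecules. The calculation arrives at a reaction energy in electronic energy between the separate, relaxed molecules of the two sides at B3LYP-D3(BJ)/def2-SVP in the gas phase that comes to -38.2 kcal/mol. Beside that stands a reaction energy in electronic energy between the separate, relaxed molecules of the two sides at PBE0-D3(BJ)/def2-TZVP//B3LYP-D3(BJ)/def2-SVP in the gas phase that comes to -41.3 kcal/mol. Then comes a reaction energy in electronic energy between the separate, relaxed molecules of the two sides at ωB97M-V/def2-TZVP//B3LYP-D3(BJ)/def2-SVP in the gas phase that comes to -39.3 kcal/mol.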